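`C=CC[N+:4](=[CH2:8])[O-:5].CC[C:6](C)=[CH2:7]`

The new bonds C8-C6 and O5-C7 have to be made, C8-N4 drops to a single bond, and C6-C7 drops to a single bond, in the reaction as drawn: `C=CC[N+:4](=[CH2:8])[O-:5].CC[C:6](C)=[CH2:7]>>C=CC[N:4]1[CH2:8][C@:6](C)(CC)[CH2:7][O:5]1`. The step drawn here, read from left to right, is a 1,3-dipolar cycloaddition of a nitrone to an alkene.

Read the left-hand partner with care. N4 carries a formal plus charge, O5 carries a formal minus charge, and C8 is a methylene end joined to N4 by a double bond; the third substituent on N4 is an allyl group, whose own carbon-carbon double bond is drawn alike on both sides. In the second partner, C6 bears a methyl group and an ethyl group, and C7 is the methylene end of the double bond. The drawing fixes which atom meets which: C8 is joined to C6, the carbon with the two alkyl groups, and O5 is joined to C7. On the right, N4, C8, C6, C7 and O5 stand in a five-membered ring, and both formal charges are gone. C6 is drawn with a defined configuration.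

All of that is drawing; the heights and distances have to come from the calculation. Read its numbers with care: unless the sentence names something else, read every energy as electronic energy at B3LYP-D3(BJ)/def2-SVP in the gas phase and every barrier as measured from the complex of the two partners. For the bonds, the charges are IAO charges and the bond orders are of Wiberg's kind, in the IAO basis.

Where do the atoms C8 and C6 stand, and O5 and C7, at the start of the stretch in which the bonds change? At 3% of the stretch of the path in which the bonds change, the electronic energy at B3LYP-D3(BJ)/def2-SVP in the gas phase is 7.0 kcal/mol above the complex of the two partners, with C8-C6 at 2.73 Å (bond order 0.05), O5-C7 at 2.55 Å (0.06).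

The path runs in one stage. C6 carries the methyl group that serves as the reference for the shape of the transition state, which is endo, with a ring of five reacting atoms.

Where does the transition state lie? The transition state comes at 50% of the stretch of the path in which the bonds change. Is that early or late? Judged by how far the bond changes have come, the transition state is early. How high does it stand? The calculation gives a barrier of 17.4 kcal/mol above the complex of the two partners, in electronic energy at B3LYP-D3(BJ)/def2-SVP in the gas phase. Beside it stands a barrier of 20.4 kcal/mol above the complex of the two partners, in electronic energy at ωB97M-V/def2-TZVP//B3LYP-D3(BJ)/def2-SVP in the gas phase.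

And what of C8-C6 and O5-C7 at that point? At 50% of the stretch of the path in which the bonds change, the electronic energy at B3LYP-D3(BJ)/def2-SVP in the gas phase is 17.4 kcal/mol above the complex of the two partners, with C8-C6 at 2.15 Å (bond order 0.40), O5-C7 at 2.12 Å (0.37).

From the point at 50% of that stretch the energy has 38.9 kcal/mol yet to fall to the minimum at the product end of the path. The step has a -21.5 kcal/mol reaction energy between the minima at the two ends of the path, in electronic energy at B3LYP-D3(BJ)/def2-SVP in the gas phase.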